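`Nc1c(F)c[c:2]([F:4])[c:8](-[n:5]2[c:9]3[cH:6]c(N4CCNCC4)c(F)cc3c(=O)c(C(=O)O)[cH:10]2)[cH:7]1`

A fluorinated aniline ring and a quinolone ring system meet at the bond N5-C8. The aniline ring carries an amino group and a further fluorine, and the quinolone carries a piperazine ring, a carboxylic acid and a fluorine of its own. The motion is a turn about N5-C8, with start and end drawn alike.

`Nc1c(F)c[c:2]([F:4])[c:8](-[n:5]2[c:9]3[cH:6]c(N4CCNCC4)c(F)cc3c(=O)c(C(=O)O)[cH:10]2)[cH:7]1`

Next to the axis, C2 bears a fluorine, C7 bears a hydrogen, C9 belongs to a fused ring and C10 bears a hydrogen. Behind the energies and geometries stands a neural network potential, OrbMol v2. Going through the plane brings C9 past C7 and C10 past C2. What happens here is a turn about the bond between two aromatic rings, by way of the flat form.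

The forecaster noted that the lone pair of N5 already belonged to the vinylogous amide of the quinolone, so it judged any reward for conjugation with the aryl ring weak and let sterics decide the geometry. It compared the system with a phenylnaphthalene carrying an extra ortho fluorine and concluded that the rings sat strongly twisted. It stopped short of a fully perpendicular arrangement, reasoning that residual conjugation and a mild attraction between fluorine and polarised H10 or H6 favoured some tilt. In the flat form it took H7 against the peri H6 as the harder contact, with H6 pointing straight into the bond region. F4 against H10 looked softer, on the more open side, where the polarised hydrogen offered a weak attraction. It judged this the better flat passage, though the angles at N5 and C8 had to widen and the rings had to buckle. It then added a large share for the peri contact and a lesser share for the fluorine contact to reach its barrier.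

The calculation begins with the geometry along the path. Before the turn the twist about N5-C8 is about 85°, at the transition state 12°, after the turn about 90°. For the twist at the start the forecast came to 72°, about 13° too narrow. The torsion C9-N5-C8-C2 is 159° in the transition structure. N5-C8 stays at 1.43 Å throughout. The angle N5-C8-C7 moves from 120° before the turn to 122° at the transition state and to 120° after the turn. Where C9 passes C7, the nearest approach is H6···H7 at 1.86 Å. On the edge where C10 faces C2, the closest contact at the saddle point is H10···F4 at 2.06 Å.

The measure is gas-phase electronic energy, from the starting minimum, unless said otherwise. The passage costs a barrier of 18.9 kcal/mol in electronic energy, and it requires a free energy barrier of 20.4 kcal/mol at 298 K (Grimme's treatment of low modes). The path was traced from one starting conformer. On the barrier in electronic energy the forecaster offered 12.0 kcal/mol, which is 6.9 kcal/mol too low. The potential was fitted to ωB97M-V/def2-TZVPD. End minus start comes to 0.1 kcal/mol in electronic energy, and the two count as level. In free energy at 298 K the end lies at 0.2 kcal/mol against the start. Only this passage was computed, not the one that brings C9 past C2.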